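`NCC(N)(O)[CH:3]=[C:4]=O.[CH4:2]`

The ring of atoms in which the bonds change has four members at the saddle point, C2, H2, C3 and C4, and the reaction as drawn is `NCC(N)(O)[CH:3]=[C:4]=O.[CH4:2]>>NCC(N)(O)[CH2:3][C:4](=O)[CH3:2]`. The steps classed with this one are steps that start from two molecules, taken from a public data set and computed anew; they share one pattern of bonds with it: a carbon-carbon bond forms, a carbon-hydrogen bond forms, a carbon-hydrogen bond breaks and a carbon-carbon double bond becomes a single bond. In the steps of one class the same bonds change and the same ones share an atom; the members have at most 10 non-hydrogen atoms. The ketene `NCC(N)(O)[CH:3]=[C:4]=O` has C3 doubly bonded to C4, and C4 doubly bonded to oxygen. C3 carries one hydrogen and one carbon substituent. That neighbouring carbon bears an amino group, a hydroxyl group and an aminomethyl group, and it has no hydrogen of its own. C4 bears no hydrogen at all, only C3 and the oxygen. The partner `[CH4:2]` is methane. Its carbon, C2, carries H2 and three other hydrogens, and no other atom. In this step the C2-H2 bond breaks. H2 goes to C3, where the C3-H2 bond forms. C2 goes to C4, where the new C2-C4 bond forms. The C3-C4 bond drops to a single bond. The product `[CH3:2][C:4](=O)[CH2:3]C(N)(O)CN` is a methyl ketone: C4 now bears the methyl group built on C2 as well as the oxygen, and C3 is a methylene group, with the former H2 as its new hydrogen, between C4 and the carbon with the amino and hydroxyl groups. One level throughout, B3LYP-D3(BJ)/def2-SVP, geometries and harmonic frequencies included; 298.15 K, ideal gases at 1 atm each; in this class two molecules meet at the saddle point; each barrier is taken from the separated molecules. Zero-point energy, thermal enthalpy and entropy all change on the way up; the first two changes, and minus the temperature times the third, make the electronic barrier a free energy of activation. In electronic energy the barrier is 69.3 kcal/mol, in free energy 77.9 kcal/mol: this step's correction comes to +8.6 kcal/mol. Two molecules become one unit at the saddle point, so free motion turns into vibration: the entropy term alone comes to +10.5 kcal/mol. 72 steps counted for the class: a median correction of +12.5 kcal/mol, four in five between +10.0 kcal/mol and +14.5 kcal/mol; this step's correction lies under that range. On a further step of the class add 12.5 kcal/mol to the electronic barrier and keep a margin of 2.5 kcal/mol: that held in at least four of five counted steps. This step's own sum, 81.8 kcal/mol, misses the computed 77.9 kcal/mol by 3.9 kcal/mol: outside the margin.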